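Let us begin with what the forecaster had on the board: the structures, the bonds that change, the level and the medium. Every number of the calculation was hidden from it. We write the step out the same way: `C[N:5]=[N+:6]=[N-:8].COCC[C:2]#[CH:9]>>COCC[c:2]1[n:5](C)[n:6][n:8][cH:9]1`. The step drawn here, read from left to right, is a 1,3-dipolar cycloaddition of an azide to an alkyne. Partner A is `C[N:5]=[N+:6]=[N-:8]`, which bears N5, N6 and N8, and partner B is `[CH:9]#[C:2]CCOC`, which bears C2 and C9.

Let us read the labels. N5 carries the methyl group, N8 is the terminal nitrogen of the azide, and N6 stands between them. C2 carries the chain with the ether oxygen, and C9 is the alkyne carbon that bears the hydrogen. N5-C2 and N8-C9 are the two bonds that form, and they close a ring of five atoms in the product, three of them nitrogen. The new bond between N5 and C2 joins the two atoms that bear the substituents.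

The forecaster reasoned that neither partner is activated. The forecaster judged the methyl group and the plain alkyl chain to be weak perturbations. It expected the barrier of an unactivated thermal reaction, and it guessed a figure in free energy for that barrier. The forecaster argued that N5-C2 should be the longer forming bond because the two substituted ends meet there. It guessed a length for each of the two forming bonds. The forecaster reasoned that the step should be strongly exergonic, and it concluded that the transition state should lie early.

Now the calculation. We start at the saddle point, which carries a single imaginary frequency of 412i cm-1. Along the path the bonds change in one stage. At the methyl-bearing end of the azide we read N5-C2 measuring 2.23 Å at the transition state. The forecast of 2.25 Å for N5-C2 was 0.02 Å too long, which counts as a hit. At the other end of the azide we read N8-C9 measuring 2.13 Å. The forecast of 2.15 Å for N8-C9 was 0.02 Å too long, which counts as a hit. For scale, we write beside them N5-C2 measuring 1.36 Å at the product end of the path and N8-C9 measuring 1.36 Å. In the motion across the saddle point, N5-C2 makes up 32% of the stretching of the two forming bonds in the imaginary mode, and N8-C9 makes up 68% of the stretching of the two forming bonds in the imaginary mode.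

How far have these bonds come? The charges are IAO charges and the bond orders are of Wiberg's kind, in the IAO basis, at B3LYP-D3(BJ)/def2-SVP. On the board go a bond order of 0.25 for N5-C2 at the transition state and a bond order of 0.32 for N8-C9. Among the bonds already present we note a bond order of 1.47 for N5-N6, a bond order of 2.08 for N6-N8 and a bond order of 2.53 for C2-C9. N5-C2 has covered 20% of the way to its product bond order, and N8-C9 has covered 24% of the way to its product bond order. On average the two forming bonds stand at 22% of their change in bond order. At the transition state, N8-C9 and N5-C2 are about equally far along. The blind forecast that the transition state would be early holds: the transition state is early.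

Next we ask how much charge passes between the two molecules. Partner B has given up 0.03 e of charge at the transition state, and partner A has taken up 0.03 e of charge at the transition state. Beside that we put the frontier orbitals, and we pencil in the HOMO of partner B at -6.8 eV at B3LYP-D3(BJ)/def2-SVP and the LUMO of partner A at -0.8 eV at B3LYP-D3(BJ)/def2-SVP. The gap from the HOMO of partner B to the LUMO of partner A at B3LYP-D3(BJ)/def2-SVP, 6.0 eV, is smaller than the gap from the HOMO of partner A to the LUMO of partner B at B3LYP-D3(BJ)/def2-SVP, 7.9 eV.

The energy comes last, and we take it one entry at a time. What follows is free energy (low modes after Grimme, 1 M) at ωB97M-V/def2-TZVP on geometries from B3LYP-D3(BJ)/def2-SVP in the gas phase, with each barrier counted from the separated molecules, wherever nothing else is named. The first entry on this side of the board is 18.7 kcal/mol of electronic energy to distort partner A into its transition-state shape at B3LYP-D3(BJ)/def2-SVP in the gas phase. The second entry is 9.2 kcal/mol of electronic energy to distort partner B into its transition-state shape at B3LYP-D3(BJ)/def2-SVP in the gas phase. Opposite them stands an electronic interaction energy of -11.9 kcal/mol between the two distorted partners at the transition state at B3LYP-D3(BJ)/def2-SVP in the gas phase. The profile has a barrier that comes to 15.9 kcal/mol in electronic energy above the separated molecules at B3LYP-D3(BJ)/def2-SVP in the gas phase. Over the whole step we find a -59.0 kcal/mol reaction energy in free energy (low modes after Grimme, 1 M) between the separate, relaxed molecules of the two sides at ωB97M-V/def2-TZVP//B3LYP-D3(BJ)/def2-SVP in the gas phase. The climb we came for is a barrier that comes to 33.4 kcal/mol in free energy (low modes after Grimme, 1 M) above the separated molecules at ωB97M-V/def2-TZVP//B3LYP-D3(BJ)/def2-SVP in the gas phase. The blind forecast of 28.0 kcal/mol for the barrier in free energy (low modes after Grimme, 1 M) above the separated molecules at ωB97M-V/def2-TZVP//B3LYP-D3(BJ)/def2-SVP in the gas phase was 5.4 kcal/mol too low.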